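Look at the molecule as drawn: `Oc1cc(C(F)(F)F)ccc1-c1n[c:9](-[c:1]2ccccc2O)[n:5](-[c:2]2[c:3]([C:10](F)([F:7])[F:11])ccc[cH:6]2)[n:4]1`. Begin at the far end, with the phenol ring that carries a trifluoromethyl group on its outer edge. Follow the bond from that ring into the triazole, walk round the triazole past N4, and you arrive at N5, where a benzene ring is attached through C2. Both geometries and energies were produced by OrbMol v2, a neural network potential. What moves here? You have two rings joined by N5-C2, and the benzene ring swings about that bond until it has come through to the other side. No bond forms or breaks: this is a biaryl-type turn through the plane. Now read the neighbours of that bond, the atoms that must pass each other. Around N5-C2, N4 is bare, C9 bears an aryl ring, C6 bears a hydrogen and C3 bears a trifluoromethyl group. That aryl ring on C9 is itself a phenol, with its hydroxy group on the carbon beside C1.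

The drawing gives you no angles, and it leaves you several questions. Which edge meets which? In the flat form C9 lines up with C6, and N4 with C3. How far do the two rings travel? At the transition state the angle between the two ring planes comes to 4°; it is about 55° in the form it leaves and about 65° in the form it reaches. At the transition state the torsion C9-N5-C2-C3 comes to 175°. Does the bond they turn about stretch on the way through? N5-C2 is 1.43 Å in the transition state, against 1.42 Å in the form it leaves and 1.42 Å in the form it reaches. And does the benzene ring lean in its own plane? The angle N5-C2-C3 is 122° in the form it leaves, 124° at the saddle and 121° in the form it reaches. How tight do the two edges get? On the edge where C9 faces C6, the closest contact at the saddle point is C1···H6 at 2.24 Å. On the edge where N4 faces C3, the closest contact at the saddle point is N4···F11 at 2.64 Å. Do the neighbouring groups stay still while this happens? The group joined through C9-C1 turns as well. A turn about C3-C10 comes with the motion. At the saddle point the torsion C2-C3-C10-F7 comes to 67°. The potential imitates ωB97M-V in def2-TZVPD. With the shape in hand, you can turn to the energies. Numbers mean gas-phase electronic energy, measured from the starting form. The passage through the transition state costs a 10.0 kcal/mol barrier. One initial conformer lies behind the barrier. What about the two ends of the turn? End minus start is 0.9 kcal/mol, too little to call one the lower. A second flat form, C9 beside C3, was left out.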